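On seeing `C/C=C(C(=O)OC)/[CH:6]=[CH:5]\[CH:1]=[CH:3]/[CH3:8]>>C/C=C(\C(=O)OC)[CH2:6]/[CH:5]=[CH:1]\[CH:3]=[CH2:8]`, the forecaster thought that a strong carbon-hydrogen bond would have to be partly broken while a new one would be only partly made. As drawn, from left to right, this step is a [1,5]-sigmatropic hydrogen shift.

Let us read the drawing slowly and keep our hands off the energies for a while. On the left, H8 sits on the methyl carbon C8, and the chain runs from C8 through C3, C1 and C5 to C6. We see double bonds at C3-C1 and C5-C6. C6 is joined to a carbon that bears the ester group, and that carbon has a double bond of its own to a carbon carrying a methyl group. On the right, the former H8 sits on C6, which is now saturated, and C8 has become a methylene end. Reading across the arrow, we say that H8-C8 breaks and H8-C6 forms. C3-C1 and C5-C6 each drop to a single bond, while C8-C3 and C1-C5 each rise to a double bond.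

Now let us write up the forecaster's line of thought on the energy and the geometry. The forecaster reasoned that the reactant would be a conjugated triene extended by the carbonyl. It argued that the saturated C6 of the product would interrupt this conjugation. The step should therefore run uphill, and the barrier should carry that loss along with the cost of the bond change. The forecaster reasoned that an uphill step should shift the transition state toward the product. It expected both distances to the migrating hydrogen to lie close together, with H8-C6 slightly shorter than H8-C8. The forecaster concluded that the transition state would be late.

We turn to the calculation and take it one thing at a time. It locates the transition state with a single imaginary frequency of 1556i cm-1. The breaking bond comes next on our board. The calculation opens with H8-C8 measuring 1.10 Å at the reactant end of the path, and then comes H8-C8 measuring 1.43 Å at the transition state. The forecast of 1.43 Å for H8-C8 is exactly the calculated value and counts as a hit. On the forming side we read H8-C6 measuring 1.10 Å at the product end of the path and then H8-C6 measuring 1.45 Å at the transition state. The forecast of 1.38 Å for H8-C6 is 0.07 Å shorter than the calculated value and counts as a hit.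

We add a second measure to the board. By bond order is meant the Wiberg bond order in the IAO basis, by charge the IAO charge, at B3LYP-D3(BJ)/def2-SVP. The two bonds to the moving hydrogen show an H8-C6 bond order of 0.44 at the transition state and an H8-C8 bond order of 0.46. Along the carbon chain we find a C8-C3 bond order of 1.42 and a C1-C5 bond order of 1.51. Beside them we write a C3-C1 bond order of 1.41 and a C5-C6 bond order of 1.31.

How far has each of the two bonds to hydrogen come? H8-C6 has covered 48% of the way to its product bond order, and H8-C8 has covered 52% of the way to its product bond order. On average the two forming and breaking bonds stand at 50% of their change in bond order. The pair also shows a synchronicity of 0.96 at the transition state. As for the position of the transition state along the path, the blind forecast that the transition state would be late does not hold: this is a central transition state. H8-C6 at the transition state, 1.45 Å, and H8-C8, 1.43 Å, are about the same. At the transition state, H8-C8 and H8-C6 are about equally far along. Turning to the imaginary mode, H8-C6 makes up 51% of the stretching of the two forming and breaking bonds in the imaginary mode, and H8-C8 makes up 49% of the stretching of the two forming and breaking bonds in the imaginary mode. We can also trace the whole path. Along the path H8-C8 and H8-C6 change together, and the path has a single stage.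

What do the charges on the three atoms at the centre of the shift look like? The hydrogen has a charge of 0.14 e on H8 at the reactant end of the path and then a charge of 0.14 e on H8 at the transition state. The carbon it leaves has a charge of -0.39 e on C8 at the reactant end of the path and then a charge of -0.34 e on C8 at the transition state. The carbon it goes to has a charge of -0.13 e on C6 at the reactant end of the path and then a charge of -0.20 e on C6 at the transition state.

That leaves the energies, the one corner of the board we have kept empty so far. Energies are given in electronic energy at ωB97M-V/def2-TZVP//B3LYP-D3(BJ)/def2-SVP in the gas phase, unless something else is named, and a barrier is counted from the minimum at the reactant end of the path. For the two ends of the path, the calculation gives a reaction energy in electronic energy between the minima at the two ends of the path at ωB97M-V/def2-TZVP//B3LYP-D3(BJ)/def2-SVP in the gas phase that comes to 3.2 kcal/mol. For the climb itself, the computed profile has a 39.3 kcal/mol barrier in electronic energy above the minimum at the reactant end of the path at ωB97M-V/def2-TZVP//B3LYP-D3(BJ)/def2-SVP in the gas phase. The blind forecast of 39.0 kcal/mol for the barrier in electronic energy above the minimum at the reactant end of the path at ωB97M-V/def2-TZVP//B3LYP-D3(BJ)/def2-SVP in the gas phase lies 0.3 kcal/mol under the calculated value and counts as a hit.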